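The path starts at the reactant end with two partners, and the drawing of the step names everything that has to be followed: `Cl[C:5]#[N+:6][N-:8]c1ccccc1.OC[C:2]#[CH:3]>>OC[c:2]1[c:5](Cl)[n:6][n:8](-c2ccccc2)[cH:3]1`. As drawn, from left to right, this step is a 1,3-dipolar cycloaddition of a nitrile imine to an alkyne.

In the partner `Cl[C:5]#[N+:6][N-:8]c1ccccc1`, a chlorine atom stands on C5, C5 is drawn with a triple bond to N6, and N6 is joined by a single bond to N8, which carries the phenyl ring. The formal charges are plus on N6 and minus on N8. The other partner, `[CH:3]#[C:2]CO`, has the hydroxymethyl group on C2 and one hydrogen on C3, and C2-C3 is drawn as a triple bond.

Four atoms carry the new bonds. C5 and N8 are the two ends of the chain C5, N6, N8, and C2 and C3 are the two ends of the alkyne's triple bond. Of the two ways to pair these ends, the drawing shows one: two bonds form, C5-C2 and N8-C3. N6 takes on no new bond.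

In `OC[c:2]1[cH:3][n:8](-c2ccccc2)[n:6][c:5]1Cl`, the atoms C2, C5, N6, N8 and C3 make up a ring of five atoms. The hydroxymethyl group on C2 stands beside the chlorine-bearing C5, and C3, with its hydrogen, stands between C2 and N8. The phenyl ring remains on N8.

Two conventions apply from here on. Unless something else is named, an energy here is an electronic energy at B3LYP-D3(BJ)/def2-SVP in the gas phase and a barrier is counted from the complex of the two partners. The bond orders are of Wiberg's kind, in the IAO basis.

How far apart are C5 and C2, and N8 and C3, near the reactant end? The point at 2% of the stretch of the path in which the bonds change has an electronic energy at B3LYP-D3(BJ)/def2-SVP in the gas phase of 4.2 kcal/mol above the complex of the two partners, with 2.63 Å for C5-C2 (bond order 0.07), 2.66 Å for N8-C3 (0.07).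

Where does the transition state lie? The transition state is reached at 21% of the stretch of the path in which the bonds change.

How high is it? The calculation finds a barrier that comes to 5.5 kcal/mol above the complex of the two partners, in electronic energy at B3LYP-D3(BJ)/def2-SVP in the gas phase, and beside it stands a barrier that comes to 8.3 kcal/mol above the complex of the two partners, in electronic energy at ωB97M-V/def2-TZVP//B3LYP-D3(BJ)/def2-SVP in the gas phase.

How far have the two forming bonds changed at the transition state? The two forming bonds have made 13% of their change in bond order at the transition state, on average: by that measure (under 40% early, over 60% late) it is early; where it lies on the way, in per cent of the stretch, is another measure. Along the path the bonds change in one stage.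

The atoms to watch beyond the saddle point are again C5 and C2, and N8 and C3. What do the bonds C5-C2 and N8-C3 look like at a point on the product side of the stretch? The point at 74% of the stretch of the path in which the bonds change has an electronic energy at B3LYP-D3(BJ)/def2-SVP in the gas phase of 45.4 kcal/mol below the complex of the two partners, with 1.61 Å for C5-C2 (bond order 1.01), 1.82 Å for N8-C3 (0.86). The point at 74% of that stretch is not the path's end: its energy stands 64.6 kcal/mol above the minimum at the product end of the path. The calculation assigns the step a -110.0 kcal/mol reaction energy between the minima at the two ends of the path, in electronic energy at B3LYP-D3(BJ)/def2-SVP in the gas phase.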